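What is "the barrier" of this step, when one saddle point can be quoted as several different numbers?

Let us begin with what is drawn: `[N-:7]=[N+:5]=[O:6].CC(C)(C)O/[CH:3]=[CH:1]\C>>CC(C)(C)O[C@@H:3]1[O:6][N:5]=[N:7][C@@H:1]1C`. C3 carries the tert-butoxy group through its oxygen, C1 carries the methyl group, and a double bond joins C3 to C1. In the other molecule, N5 stands between N7 and O6. The new bonds are O6-C3 and N7-C1, and the drawn product `C[C@H]1N=NO[C@H]1OC(C)(C)C` is a ring of five atoms.

As drawn, from left to right, this step is a 1,3-dipolar cycloaddition of nitrous oxide to an alkene.

The forecaster reasoned that nitrous oxide would be a reluctant dipole. It expected the oxygen of the tert-butoxy group to help. It reasoned that this oxygen would push electron density onto C1. It thought the tert-butoxy and methyl groups would work against the approach. It expected the ether oxygen to lose its conjugation with the alkene at the saddle point. For the reaction energy, the forecaster reasoned that two pi bonds would be traded for two sigma bonds. It thought the new oxygen-nitrogen single bond would be weak. It expected nitrous oxide to give up some of its stabilization. It expected the net result to be downhill.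

Now we need a convention. Unless the sentence names something else, read every energy as electronic energy at ωB97M-V/def2-TZVP on geometries from B3LYP-D3(BJ)/def2-SVP in the gas phase and every barrier as measured from the separated molecules. On that footing the calculation arrives at a 25.7 kcal/mol barrier at ωB97M-V/def2-TZVP//B3LYP-D3(BJ)/def2-SVP in the gas phase, in electronic energy, above the separated molecules. The blind forecast of 24.0 kcal/mol for the barrier in electronic energy above the separated molecules at ωB97M-V/def2-TZVP//B3LYP-D3(BJ)/def2-SVP in the gas phase turned out 1.7 kcal/mol too low, which counts as a hit.

Next, change the kind of energy. Zero-point energy brings a 26.7 kcal/mol barrier at ωB97M-V/def2-TZVP//B3LYP-D3(BJ)/def2-SVP in the gas phase, in electronic energy with zero-point energy, above the separated molecules. Enthalpy comes to a 25.9 kcal/mol barrier at ωB97M-V/def2-TZVP//B3LYP-D3(BJ)/def2-SVP in the gas phase, in enthalpy, above the separated molecules. Free energy yields a 38.4 kcal/mol barrier at ωB97M-V/def2-TZVP//B3LYP-D3(BJ)/def2-SVP in the gas phase, in free energy (harmonic, 1 atm), above the separated molecules. The treatment of low modes enters with a 38.3 kcal/mol barrier at ωB97M-V/def2-TZVP//B3LYP-D3(BJ)/def2-SVP in the gas phase, in free energy (low modes after Grimme, 1 atm), above the separated molecules.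

For a dissolved species, the standard state of a free energy is the fixed concentration at which it is taken to stand. Switching the standard state brings a 36.5 kcal/mol barrier at ωB97M-V/def2-TZVP//B3LYP-D3(BJ)/def2-SVP in the gas phase, in free energy (harmonic, 1 M), above the separated molecules. With both choices made, we reach a 36.4 kcal/mol barrier at ωB97M-V/def2-TZVP//B3LYP-D3(BJ)/def2-SVP in the gas phase, in free energy (low modes after Grimme, 1 M), above the separated molecules.

Now keep the geometries and change the method. On the geometries optimised at B3LYP-D3(BJ)/def2-SVP, the saddle point's and those of the minima on both sides, the barrier in electronic energy above the separated molecules in the gas phase comes to 19.2 kcal/mol at B3LYP-D3(BJ)/def2-SVP, 17.1 kcal/mol at B3LYP-D3(BJ)/6-31G(d), 24.4 kcal/mol at ωB97X-D/def2-SVP, 28.1 kcal/mol at ωB97X-D/def2-TZVP and 25.7 kcal/mol at ωB97M-V/def2-TZVP. Those values can also be read as shifts. Staying with the same functional, set against B3LYP-D3(BJ)/def2-SVP, B3LYP-D3(BJ)/6-31G(d)//B3LYP-D3(BJ)/def2-SVP lowers the barrier, counted from the separated molecules, by 2.1 kcal/mol; both barriers are in electronic energy in the gas phase. Turning to another functional, set against B3LYP-D3(BJ)/def2-SVP, ωB97X-D/def2-SVP//B3LYP-D3(BJ)/def2-SVP raises the barrier, counted from the separated molecules, by 5.2 kcal/mol; both barriers are in electronic energy in the gas phase. With the next basis set, set against B3LYP-D3(BJ)/def2-SVP, ωB97X-D/def2-TZVP//B3LYP-D3(BJ)/def2-SVP raises the barrier, counted from the separated molecules, by 8.9 kcal/mol; both barriers are in electronic energy in the gas phase.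

The medium comes last: at B3LYP-D3(BJ)/def2-SVP, in electronic energy, a conductor-like polarizable continuum model of toluene in place of the gas phase moves the barrier, counted from the separated molecules, by 0.1 kcal/mol: the two values count as about the same. A second treatment adds this: at B3LYP-D3(BJ)/def2-SVP, in electronic energy, the SMD (solvation model based on density) continuum model of toluene in place of the gas phase lowers the barrier, counted from the separated molecules, by 1.1 kcal/mol. Then comes the second solvent: at B3LYP-D3(BJ)/def2-SVP, in electronic energy, a conductor-like polarizable continuum model of acetonitrile in place of the gas phase moves the barrier, counted from the separated molecules, by 0.4 kcal/mol: the two values count as about the same. A last treatment completes the set: at B3LYP-D3(BJ)/def2-SVP, in electronic energy, the SMD (solvation model based on density) continuum model of acetonitrile in place of the gas phase lowers the barrier, counted from the separated molecules, by 2.0 kcal/mol.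

Where does the step lead? The two sides differ by a reaction energy of -17.5 kcal/mol at ωB97M-V/def2-TZVP//B3LYP-D3(BJ)/def2-SVP in the gas phase, in electronic energy, between the separate, relaxed molecules of the two sides. The blind forecast of -22.0 kcal/mol for the reaction energy in electronic energy between the separate, relaxed molecules of the two sides at ωB97M-V/def2-TZVP//B3LYP-D3(BJ)/def2-SVP in the gas phase turned out 4.5 kcal/mol too low. The path itself has a reaction energy of -13.2 kcal/mol at ωB97M-V/def2-TZVP//B3LYP-D3(BJ)/def2-SVP in the gas phase, in electronic energy, between the minima at the two ends of the path. The same path shows a reaction energy of -6.4 kcal/mol at B3LYP-D3(BJ)/def2-SVP in the gas phase, in electronic energy, between the minima at the two ends of the path.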